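The ring of atoms in which the bonds change counts six members at the saddle point of this step: `[O:3]=[CH2:7].C[C:5]1([NH2:9])CC[CH2:8]1>>[H]/[N:9]=[C:5](/C)CC[CH2:8][CH2:7][OH:3]`. The bonds that change in this step: a carbon-carbon bond forms, a hydrogen-oxygen bond forms, a carbon-carbon bond breaks, a hydrogen-nitrogen bond breaks, a carbon-nitrogen single bond becomes a double bond and a carbon-oxygen double bond becomes a single bond; the members of its class, steps that start from two molecules, drawn from a public data set and recomputed here, share this pattern. The class takes in which changing bonds share an atom and leaves out all else in a structure; in size the members go up to 10 non-hydrogen atoms. One molecule is formaldehyde: C7 carries two hydrogens and a double bond to O3. The other is a cyclobutane that bears a methyl group and an amino group on one ring carbon, C5. The nitrogen of that amino group is N9, and it carries two hydrogens, of which H9 is the one that reacts. C8 is a ring methylene group bonded to C5, and two other methylene groups link C8 to C5 the other way round the four-membered ring. On the carbon skeleton, C8-C5 breaks and C7-C8 forms, which gives C8 the formaldehyde carbon as its neighbour in place of C5. On the heteroatoms, N9-H9 breaks and O3-H9 forms, which places H9 on the oxygen. C5-N9 rises to a double bond and C7-O3 drops to a single bond. The product has lost the four-membered ring and is an open chain. Its C5 now bears the methyl group, the double bond to N9 and a run of four methylene groups that ends at C7, and O3 on C7 is a hydroxyl oxygen carrying H9, while N9 bears one hydrogen. In this class two molecules meet at the saddle point; level, geometries and harmonic frequencies: B3LYP-D3(BJ)/def2-SVP; ideal gases, 298.15 K, 1 atm each; barriers count from the separated molecules. To the electronic barrier are added the changes in zero-point energy and thermal enthalpy and the entropy term, which is minus the temperature times the change in entropy. +11.9 kcal/mol: that is the correction of this step, whose barrier is 30.9 kcal/mol in electronic energy and 42.8 kcal/mol in free energy. At the saddle point the two partners travel and tumble as one body; the free motion that is lost shows in the entropy term, +11.7 kcal/mol by itself. Counted over 92 of the class's steps, the correction has a median of +11.3 kcal/mol; the middle four fifths reach from +9.6 kcal/mol to +12.6 kcal/mol; the step told here lies inside that range. To estimate a further step of this class, add 11.3 kcal/mol to its electronic barrier and expect to be within 1.7 kcal/mol, as for at least four in five counted steps. On this step the rule predicts 42.2 kcal/mol, the calculation finds 42.8 kcal/mol, 0.6 kcal/mol away, inside the margin. With the geometries unchanged, a better level, ωB97M-V/def2-TZVP, gives this step an electronic barrier of 41.6 kcal/mol.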